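Which bonds have to be made and which have to be broken in `CC(=O)[N-:5][N+:1](C)=[CH2:4].O=C[CH:8]=[CH2:7]>>CC(=O)[N:5]1[N:1](C)[CH2:4][C@H:8](C=O)[CH2:7]1`? The step drawn here, read from left to right, is a 1,3-dipolar cycloaddition of an azomethine imine to an alkene. You can read the answer off the labels. Two bonds form, C4-C8 and N5-C7. Nothing breaks outright: N1-C4 drops to a single bond, and C8-C7 drops to a single bond.

What are the two molecules? One is a chain of three atoms, N5, N1 and C4. N5 carries the formal negative charge and an acetyl group. N1 carries the formal positive charge and a methyl group, and it is double-bonded to C4, a methylene end. The other molecule is propenal. Its C7 is a methylene end, double-bonded to C8, and C8 bears a formyl group and one hydrogen.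

So which atom meets which? Follow the labels. C4, the carbon end of the chain, meets C8, the alkene carbon with the formyl group on it. N5, the nitrogen end of the chain, meets C7, the methylene end of the alkene. The two nitrogens stay bonded to each other throughout, and the carbon-oxygen double bonds of the acetyl and formyl groups are untouched.

What is new in the product? You now have a five-membered ring of N5, N1, C4, C8 and C7, drawn with no formal charges. C8 is a stereocentre in that ring, with the formyl group and its hydrogen on it. The transition state of this step is endo, with the formyl group turned s-cis to the reacting C8-C7 double bond.

Electronic energies in the gas phase, barriers from the complex of the two partners; both levels on geometries from B3LYP-D3(BJ)/def2-SVP. From the separated molecules this step's barrier at B3LYP-D3(BJ)/def2-SVP reads -1.9 kcal/mol: the minus sign means that the saddle point lies below them; they first bind to a complex 4.0 kcal/mol below them, and from that complex the barriers here are counted. One caution: in a basis of this size each partner borrows the other's basis functions once the two are close, which lowers the complex and the transition state by a few kcal/mol against the separated molecules (basis-set superposition). This step's barrier is 2.1 kcal/mol at B3LYP-D3(BJ)/def2-SVP and 3.8 kcal/mol at B3LYP-D3(BJ)/def2-TZVP: it moves by +1.7 kcal/mol. Its class, 133 steps computed alike, has a median of +2.3 kcal/mol for that change, with eight of ten from +1.6 kcal/mol to +2.9 kcal/mol: this step lies inside that span. For a next step of this class computed alike: add the class's median to the barrier at B3LYP-D3(BJ)/def2-SVP and allow for 0.7 kcal/mol: in eight of ten or more of these steps the sum lay that near the barrier at B3LYP-D3(BJ)/def2-TZVP. On this step itself 2.1 kcal/mol with the median added gives 4.4 kcal/mol, 0.6 kcal/mol from the 3.8 kcal/mol at B3LYP-D3(BJ)/def2-TZVP: within that allowance; without the median added the miss is 1.7 kcal/mol; this step is one of the 133 steps counted.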